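`C[C:5](C)=[S+:3][O-:6].CC(C)[C:2]#[CH:8]`

Question: how high is the barrier of this sulfine step, and what does that figure depend on?

C5 carries two methyl groups and a double bond to S3, and S3 bears O6, with the formal plus charge on sulfur and the minus charge on oxygen. C2, the internal alkyne carbon, carries an isopropyl group, while C8 is the terminal alkyne carbon with its one hydrogen. The reaction as drawn is `C[C:5](C)=[S+:3][O-:6].CC(C)[C:2]#[CH:8]>>CC(C)[C:2]1=[CH:8][C:5](C)(C)[S:3][O:6]1`. As drawn, from left to right, this step is a 1,3-dipolar cycloaddition of a sulfine (a thiocarbonyl oxide) to an alkyne. C5-C8 and O6-C2 form, and a five-membered ring of C5, S3, O6, C2 and C8 closes. C5-S3 drops to a single bond, and the triple bond between C2 and C8 drops to a double bond.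

The forecaster reasoned that the two methyl groups on C5 and the isopropyl group on C2 would make the approach costly. The forecaster judged the alkyne to be unactivated and the orbital match mediocre. It concluded that the barrier would carry both costs. For the energy of the whole step, the forecaster reasoned that giving up the carbon-sulfur pi bond and one alkyne pi bond for a carbon-carbon and a carbon-oxygen bond would release energy. It expected the new bond at the sulfur-bound oxygen to give back part of that gain. The forecaster concluded that the step would still be clearly downhill.

For the answer, unless something else is named, an energy here is an electronic energy at ωB97M-V/def2-TZVP on geometries from B3LYP-D3(BJ)/def2-SVP in the gas phase, and a barrier is counted from the separated molecules. The saddle point stands at a barrier in electronic energy above the separated molecules at ωB97M-V/def2-TZVP//B3LYP-D3(BJ)/def2-SVP in the gas phase that comes to 22.5 kcal/mol. The blind forecast of 24.0 kcal/mol for the barrier in electronic energy above the separated molecules at ωB97M-V/def2-TZVP//B3LYP-D3(BJ)/def2-SVP in the gas phase lies 1.5 kcal/mol over the calculated value and counts as a hit.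

The reactant end of the path offers a starting point of its own, and from this minimum the step shows a barrier in electronic energy above the complex of the two partners at ωB97M-V/def2-TZVP//B3LYP-D3(BJ)/def2-SVP in the gas phase that comes to 28.3 kcal/mol. Counted from the complex of the two partners the barrier in electronic energy at B3LYP-D3(BJ)/def2-SVP in the gas phase is 8.5 kcal/mol higher than counted from the separated molecules. The depth of the complex is no sharp number here: in a double-zeta basis close partners borrow each other's basis functions, and that lowers both the complex and the transition state by a few kcal/mol against the separated molecules.

The next question is the method applied to one fixed set of structures. Side by side, the barrier in electronic energy above the separated molecules in the gas phase, always with the saddle point and the minima on both sides as optimised at B3LYP-D3(BJ)/def2-SVP, comes to 12.5 kcal/mol at B3LYP-D3(BJ)/def2-SVP, 11.9 kcal/mol at B3LYP-D3(BJ)/6-31G(d), 20.4 kcal/mol at B3LYP-D3(BJ)/def2-TZVP, 19.4 kcal/mol at PBE0-D3(BJ)/def2-TZVP and 22.5 kcal/mol at ωB97M-V/def2-TZVP. Measured against the geometry's own level, going from B3LYP-D3(BJ)/def2-SVP to B3LYP-D3(BJ)/6-31G(d)//B3LYP-D3(BJ)/def2-SVP, in electronic energy in the gas phase, moves the barrier, counted from the separated molecules, by 0.6 kcal/mol, which counts as about the same. The second comparison runs as follows: going from B3LYP-D3(BJ)/def2-SVP to B3LYP-D3(BJ)/def2-TZVP//B3LYP-D3(BJ)/def2-SVP, in electronic energy in the gas phase, raises the barrier, counted from the separated molecules, by 7.9 kcal/mol. A change of functional comes third: going from B3LYP-D3(BJ)/def2-SVP to PBE0-D3(BJ)/def2-TZVP//B3LYP-D3(BJ)/def2-SVP, in electronic energy in the gas phase, raises the barrier, counted from the separated molecules, by 6.9 kcal/mol.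

Continuum media complete the survey. For the polar medium, going from the gas phase to a conductor-like polarizable continuum model of acetonitrile at B3LYP-D3(BJ)/def2-SVP, in electronic energy, raises the barrier, counted from the separated molecules, by 3.5 kcal/mol. With the second model of it, going from the gas phase to the SMD (solvation model based on density) continuum model of acetonitrile at B3LYP-D3(BJ)/def2-SVP, in electronic energy, raises the barrier, counted from the separated molecules, by 3.2 kcal/mol. Among the remaining pair, going from the gas phase to a conductor-like polarizable continuum model of toluene at B3LYP-D3(BJ)/def2-SVP, in electronic energy, raises the barrier, counted from the separated molecules, by 1.9 kcal/mol. Its partner model adds that going from the gas phase to the SMD (solvation model based on density) continuum model of toluene at B3LYP-D3(BJ)/def2-SVP, in electronic energy, raises the barrier, counted from the separated molecules, by 2.0 kcal/mol.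

What remains is where the step leads. The step has a -49.6 kcal/mol reaction energy in electronic energy between the separate, relaxed molecules of the two sides at ωB97M-V/def2-TZVP//B3LYP-D3(BJ)/def2-SVP in the gas phase. The blind forecast of -32.0 kcal/mol for the reaction energy in electronic energy between the separate, relaxed molecules of the two sides at ωB97M-V/def2-TZVP//B3LYP-D3(BJ)/def2-SVP in the gas phase lies 17.6 kcal/mol over the calculated value. The path shows a -43.9 kcal/mol reaction energy in electronic energy between the minima at the two ends of the path at ωB97M-V/def2-TZVP//B3LYP-D3(BJ)/def2-SVP in the gas phase. Its end points carry a -52.5 kcal/mol reaction energy in electronic energy between the minima at the two ends of the path at B3LYP-D3(BJ)/def2-SVP in the gas phase.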